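At the reactant end of the path stands `C[O:6][C:9]1(CC(=O)N(C)C)[N:3]=[N:7]1`, a molecule with a three-membered ring made of one carbon atom and two nitrogen atoms. No other ring stands in the molecule. The ring carbon, C9, has four neighbours in the drawing: N3, N7, the methoxy oxygen O6 and a methylene carbon that leads on to the dimethylamide group. N3 and N7 are joined to each other by a double bond. The oxygen O6 carries a methyl group, and the amide nitrogen carries two methyl groups. The step as drawn is `CN(C)C(=O)C[C@:9]1([O:6]C)[N:3]=[N:7]1>>CN(C)C(=O)C[C:9][O:6]C.[N:3]#[N:7]`. As drawn, from left to right, this step is a loss of dinitrogen from a diazirine to a carbene.

Two bonds break, C9-N3 and C9-N7, and no bond forms as drawn. Both of these bonds start at C9, so the change as drawn centres on this one carbon and its two ring partners. N3 and N7 leave as `[N:3]#[N:7]`, a molecule in which N3-N7 is drawn as a triple bond. C9 remains in `C[O:6][C:9]CC(=O)N(C)C` with two neighbours, O6 and the methylene carbon. The methyl group on O6, the methylene group and the dimethylamide group are drawn alike on both sides. Open from the drawing alone are the cost of stretching the two ring bonds and the place of the highest point on the path.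

The level is B3LYP-D3(BJ)/def2-SVP in the gas phase and the energies are given in electronic energy, unless something else is named; a barrier is counted from the minimum at the reactant end of the path. By bond order is meant the Wiberg bond order in the IAO basis, by charge the IAO charge.

How long are C9-N3 and C9-N7 on the climb, and how much energy stands on the path there? 26% into the stretch of the path in which the bonds change, the electronic energy at B3LYP-D3(BJ)/def2-SVP in the gas phase stands at 26.8 kcal/mol above the minimum at the reactant end of the path; C9-N3 is 1.67 Å long (bond order 0.74), C9-N7 is 1.95 Å long (0.58). Where does the transition state lie? The transition state comes at 30% of the stretch of the path in which the bonds change. Judged by how far the bond changes have come at the transition state, 36% on average (under 40% early, over 60% late), the transition state is early; the per cent of the stretch says where it lies on the way, which is another measure. How high is that point? The calculation gives a 27.2 kcal/mol barrier in electronic energy above the minimum at the reactant end of the path at B3LYP-D3(BJ)/def2-SVP in the gas phase. Beside it stands a 29.1 kcal/mol barrier in electronic energy above the minimum at the reactant end of the path at ωB97M-V/def2-TZVP//B3LYP-D3(BJ)/def2-SVP in the gas phase.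

The two bonds to read at the next point are again C9-N3 and C9-N7. 96% into the stretch of the path in which the bonds change, the electronic energy at B3LYP-D3(BJ)/def2-SVP in the gas phase stands at 5.5 kcal/mol above the minimum at the reactant end of the path; C9-N3 is 2.50 Å long (bond order 0.07), C9-N7 is 2.73 Å long (0.05). The point at 96% of that stretch is not the path's end: its energy stands 9.4 kcal/mol above the minimum at the product end of the path. The step has a reaction energy in electronic energy between the minima at the two ends of the path at B3LYP-D3(BJ)/def2-SVP in the gas phase that comes to -3.9 kcal/mol.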